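The forecaster could see the drawn structures, the bonds that change, the method and the medium; it could see no geometry, no energy and no bond order. The reactant is `[H]/N=[CH:9]/[NH:4]N(C)ON`, and the products are `CN(ON)[N:4]=[C:9]=N` and `[H][H]`. Read off the drawings, the job is plain. C9 carries H9, and the neighbouring N4 carries H4. C9-H9 breaks, N4-H4 breaks, and H4-H9 forms as the new bond of the dihydrogen molecule. N4-C9 rises to a double bond. The four reacting atoms make a ring of four atoms at the saddle point. The substituent on N4, a nitrogen with a methyl group and an aminooxy group, keeps all its bonds on both sides.

The forecaster reasoned that pulling two hydrogens off adjacent atoms through a four-membered arrangement should be costly. It reasoned that the geometry is forced and that the orbital phasing would be unfavourable, so that the barrier should lie above what the thermochemistry alone asks. The forecaster thought the reaction should cost energy, because two strong bonds to hydrogen would be traded for one bond between the hydrogens and one extra pi bond in a cumulated framework. The forecaster concluded that the transition state should be late. The forecaster pictured H9 as the hydride-like partner and H4 as the protic one. It reasoned that the bond from carbon to hydrogen should be the harder to stretch, so that C9-H9 would be the longer of the two breaking bonds, but that argument is mistaken: a bond from nitrogen to hydrogen is normally the stiffer, and stiffness does not itself make a bond longer. The forecaster judged that the nitrogen substituent on N4 could help only slightly.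

The saddle point and the energies are the RGD1 data set's: electronic energies at B3LYP-D3/TZVP in the gas phase, each side as the set optimised it, each molecule on its own. The set assigned the saddle point to this reaction with a trained classifier and reports no path followed from it at a DFT level. Bond orders (Wiberg, IAO basis) and IAO charges are ours, at B3LYP-D3(BJ)/def2-SVP on the set's geometries.

The geometry comes next. The saddle point shows lengths of 0.99 Å for H4-H9 and 1.51 Å for C9-H9 and 1.41 Å for N4-H4 at the transition state. On how much bonding remains in the two breaking bonds: the bond order of C9-H9 at the transition state, 0.38, and that of N4-H4, 0.35, are about the same. On how these two compare in their change: at the transition state, N4-H4 and C9-H9 are about equally far along. The new bond appears as H4-H9 with a bond order of 0.38 at the transition state, and the heavy-atom bond as N4-C9 with a bond order of 1.45. For the two hydrogens the calculation gives -0.08 e on H9 and 0.18 e on H4. Over the ring as a whole, on average the three forming and breaking bonds stand at 52% of their change in bond order.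

Then the energies. The calculation gives a barrier above the reactant that comes to 91.1 kcal/mol. For the balance of the two sides it gives a reaction energy that comes to 34.6 kcal/mol. For the way back it gives a reverse barrier above the separate products that comes to 56.5 kcal/mol.

Now the verdicts, item by item. On the bond from carbon to hydrogen: the blind forecast of 1.50 Å for C9-H9 at the transition state came out 0.01 Å too short, which counts as a hit. On the bond from nitrogen to hydrogen: the forecast of 1.35 Å for N4-H4 came out 0.06 Å too short, which counts as a hit. On the position of the saddle point: the blind forecast that the transition state would be late does not hold: this is a central transition state. On the height of the climb: the blind forecast of 78.0 kcal/mol for the barrier came out 13.1 kcal/mol too low.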